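The first thought on seeing these two structures would be of a sluggish reaction. Drawn out in full, the step is `[N-:8]=[N+:4]=[O:7].CC(=O)OC[C:1]1=[CH:6]CCC1>>CC(=O)OC[C@:1]12CCC[C@H:6]1[N:8]=[N:4][O:7]2`. As drawn, from left to right, this step is a 1,3-dipolar cycloaddition of nitrous oxide to an alkene. Partner A is `[N-:8]=[N+:4]=[O:7]`, which bears N4, O7 and N8, and partner B is `CC(=O)OC[C:1]1=[CH:6]CCC1`, which bears C1 and C6.

Partner A is an open chain of three atoms, with N4 in the middle, N8 at one end and O7 at the other. Partner B is a five-membered carbon ring with one double bond, between C1 and C6. C1 also carries the acetoxymethyl arm, and C6 carries one hydrogen. Two bonds form, O7-C1 and N8-C6. They close a new five-membered ring of C1, O7, N4, N8 and C6, which shares the C1-C6 edge with the carbon ring. C1-C6 drops to a single bond, and so does O7-N4.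

The forecaster reasoned that nitrous oxide was a notoriously sluggish dipole. It thought the strong triple-bond character between the two nitrogens would have to be sacrificed. It judged the frontier orbitals of partner A to be poorly matched with a simple alkyl-substituted alkene. The alkyl substituent at C1 should raise the occupied orbital of the alkene and help a little. The forecaster judged the ester group too remote to have more than a small influence. From these points it reasoned its way to a figure for the barrier above the complex of the two partners.

For the two new bonds, the forecaster reasoned that N8 was the nucleophilic end of the dipole, which is probably mistaken, since in nitrous oxide that role usually falls to the oxygen. It expected the largest coefficient of the occupied alkene orbital on C6. It thought C1 would better bear developing positive character to pair with the oxygen end. The forecaster expected the acetoxymethyl arm to hinder the bond to C1 as well. It concluded that N8-C6 should be the more advanced bond and that O7-C1 should lag, and it put a length on each. The forecaster expected a central transition state because partner A had to bend.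

Now to the calculation. What follows is electronic energy at ωB97M-V/def2-TZVP on geometries from B3LYP-D3(BJ)/def2-SVP in the gas phase wherever nothing else is named, with each barrier counted from the complex of the two partners. The frontier orbitals are the place to start. Partner A has the HOMO of partner A at -9.4 eV at B3LYP-D3(BJ)/def2-SVP and the LUMO of partner A at -0.5 eV at B3LYP-D3(BJ)/def2-SVP. Partner B has the HOMO of partner B at -6.6 eV at B3LYP-D3(BJ)/def2-SVP and the LUMO of partner B at 0.1 eV at B3LYP-D3(BJ)/def2-SVP. The gap from the HOMO of partner B to the LUMO of partner A at B3LYP-D3(BJ)/def2-SVP, 6.1 eV, is smaller than the gap from the HOMO of partner A to the LUMO of partner B at B3LYP-D3(BJ)/def2-SVP, 9.5 eV.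

The next question is what it costs to bring the two molecules into the shape of the saddle point, and what they get back from each other there. The 33.5 kcal/mol of electronic energy to distort partner A, the 7.8 kcal/mol of electronic energy to distort partner B and the electronic interaction energy of -21.8 kcal/mol between them add up to the barrier of 19.5 kcal/mol in electronic energy above the separated molecules at B3LYP-D3(BJ)/def2-SVP in the gas phase.

Then comes the climb that the forecast put a figure on. The calculation arrives at a barrier in electronic energy above the complex of the two partners at ωB97M-V/def2-TZVP//B3LYP-D3(BJ)/def2-SVP in the gas phase that comes to 28.7 kcal/mol. The blind forecast of 27.0 kcal/mol for the barrier in electronic energy above the complex of the two partners at ωB97M-V/def2-TZVP//B3LYP-D3(BJ)/def2-SVP in the gas phase lies 1.7 kcal/mol under the calculated value and counts as a hit. Over the whole step the calculation has a reaction energy in electronic energy between the minima at the two ends of the path at ωB97M-V/def2-TZVP//B3LYP-D3(BJ)/def2-SVP in the gas phase that comes to -14.1 kcal/mol. Along the path the bonds change in one stage.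

Next, the geometry at the top of the climb, taking the carbon-nitrogen contact to begin with. The optimised structure has N8-C6 measuring 2.02 Å at the transition state. The forecast of 2.05 Å for N8-C6 is 0.03 Å longer than the calculated value and counts as a hit. The carbon-oxygen contact comes out with O7-C1 measuring 2.15 Å. The forecast of 2.35 Å for O7-C1 is 0.20 Å longer than the calculated value. The closed ring has N8-C6 measuring 1.47 Å at the product end of the path and O7-C1 measuring 1.44 Å.

How far have the bonds come? Bond orders are Wiberg bond orders in the IAO basis and charges are IAO charges, at B3LYP-D3(BJ)/def2-SVP. The bond order of N8-C6 at the transition state, 0.42, is larger than that of O7-C1, 0.28. The bonds present from the start show a bond order of 1.39 for O7-N4 at the transition state, a bond order of 1.44 for C1-C6 and a bond order of 2.09 for N8-N4. The structure carries a synchronicity of 0.83 at the transition state. N8-C6 has made 43% of its change in bond order at the transition state, and O7-C1 has made 31% of its change in bond order. The two forming bonds have made 37% of their change in bond order on average. On the position of the saddle point along the path, the blind forecast that the transition state would be central does not hold: the transition state is early.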